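Let us start with what the drawing shows. The reactant is `C[Si](C)(C)O/[CH:1]=[CH:4]/[CH2:3][O:6][CH:8]=[CH2:5]`, and the product is `C[Si](C)(C)O[C@@H:1]([CH2:5][CH:8]=[O:6])[CH:4]=[CH2:3]`. The reacting atoms make a chain: C1 is doubly bonded to C4, C4 is joined to the methylene carbon C3, C3 hangs on the ether oxygen O6, O6 sits on C8, and C8 is doubly bonded to the terminal methylene C5. The one group on this chain that is not hydrogen is the trimethylsilyloxy group, and it stands on C1, one of the two ends that must meet.

Now the bookkeeping. C5-C1 forms. O6-C3 breaks. C8-O6 rises to a double bond, which gives the aldehyde. C3-C4 rises to a double bond, which gives the vinyl group. C5-C8 drops to a single bond, and C4-C1 drops to a single bond. At the transition state the reacting atoms form a ring of six atoms, in a chair shape.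

What would one say from the structures alone? A forecaster reasoned that all these changes should be coupled in a single pericyclic event, so that no intermediate would appear along the way. The forecaster thought the oxygen lone pair of the silyloxy group would donate toward the allyl part and would steady positive character developing there once the carbon-oxygen bond loosens. It reasoned that this should bring the barrier below that of an unsubstituted parent. The forecaster argued that such transition states would be somewhat dissociative, and that the donor on C1 would push the breaking bond still further in front of the forming one. The forecaster judged that formation of an aldehyde should release energy, and that the transition state would therefore sit near the middle of the path.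

Now we walk the path. Two conventions before any number goes on the board: unless something else is named, an energy here is an electronic energy at B3LYP-D3(BJ)/def2-SVP in the gas phase, and a barrier is counted from the minimum at the reactant end of the path, and by bond order is meant the Wiberg bond order in the IAO basis, by charge the IAO charge.

We look at the two ends of the chain and at the ether linkage, right where the bond changes begin: 1% into the stretch of the path in which the bonds change, the electronic energy at B3LYP-D3(BJ)/def2-SVP in the gas phase stands at 11.4 kcal/mol above the minimum at the reactant end of the path; C5-C1 is 2.71 Å long (bond order 0.04), O6-C3 is 1.50 Å long (0.86).

Where is the top? In the calculation, the transition state comes at 43% of the stretch of the path in which the bonds change. The height we write beside it is a 25.6 kcal/mol barrier in electronic energy above the minimum at the reactant end of the path at B3LYP-D3(BJ)/def2-SVP in the gas phase. On the same geometries, the second method on our board gives a 31.6 kcal/mol barrier in electronic energy above the minimum at the reactant end of the path at ωB97M-V/def2-TZVP//B3LYP-D3(BJ)/def2-SVP in the gas phase. For the height, the blind forecast of 25.0 kcal/mol for the barrier in electronic energy above the minimum at the reactant end of the path at B3LYP-D3(BJ)/def2-SVP in the gas phase was 0.6 kcal/mol too low, which counts as a hit. Regarding the place of the saddle point, the blind forecast that the transition state would be central holds: judged by how far the bond changes have come, the transition state is central.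

Which of the two sigma bonds moves when? For the new carbon-carbon bond, C5-C1 is half changed at 60% of the stretch of the path in which the bonds change. For the ether bond, O6-C3 is half changed at 34% of that stretch. The blind forecast that O6-C3 would change before C5-C1 along the path holds: along the path C5-C1 lags behind O6-C3.

How many humps does the profile have? The forecast that the path would run in one stage holds: the path runs in one stage.

Finally we go to the product end and look at the same two distances again, now with C1 carrying its new neighbour: 98% into the stretch of the path in which the bonds change, the electronic energy at B3LYP-D3(BJ)/def2-SVP in the gas phase stands at 1.0 kcal/mol above the minimum at the reactant end of the path; C5-C1 is 1.67 Å long (bond order 0.88), O6-C3 is 2.51 Å long (0.03).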